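What comes apart in this bicyclic lactone, and what is left on each side?

Look at the reacting atoms in `COC(=O)[C:9]1=[CH:7][C@H:8]2[C@H](C)[C@@H](CO)[C@@H:1]1[O:5][C:6]2=O>>COC(=O)[C:9]1=[CH:1][C@H](CO)[C@@H](C)[CH:8]=[CH:7]1.O=[C:6]=[O:5]`: bridgehead C1 carries the ring oxygen O5, and bridgehead C8 carries the carbonyl carbon C6. As drawn, from left to right, this step is a retro-Diels-Alder loss of carbon dioxide from the bicyclic adduct of a 2-pyrone and an alkene.

Next to C1 stands the ring carbon with the hydroxymethyl group, and next to C8 the ring carbon with the methyl group. C1 also touches C9, which bears the methyl ester group and is doubly bonded to C7, and C7 in turn touches C8. Three bridges of two atoms each join C1 and C8: C9 with C7, the two substituted carbons, and O5 with C6. Each bridgehead carries one hydrogen, and C6 carries a second oxygen as its carbonyl oxygen.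

The right side holds two molecules: a six-membered carbon ring with two double bonds, and carbon dioxide. Two bonds break, C8-C6 and C1-O5. No two atoms that stand apart on the left are joined by a new bond on the right. C8-C7 rises to a double bond, and C9-C1 rises to a double bond. C7-C9 drops to a single bond. On the right, C1 and C8 are alkene carbons with one hydrogen each. O5-C6 rises to a double bond, and C6 leaves with both its oxygens as the carbon dioxide.

Electronic energies in the gas phase are used throughout; the geometries come from B3LYP-D3(BJ)/def2-SVP and stay the same at both levels; reaction energies are differences between the separate, relaxed molecules of the two sides. For this step the calculation gives a reaction energy of -0.9 kcal/mol at B3LYP-D3(BJ)/def2-SVP and of -0.3 kcal/mol at ωB97M-V/def2-TZVP: the reaction energy shifts by +0.6 kcal/mol. Within the class, over 384 counted steps, shifts run from +0.7 kcal/mol to +2.7 kcal/mol in eight cases of ten, with a median of +1.5 kcal/mol; this step, one of those counted, lies under that span. On a further step of the class, the estimate of the reaction energy at ωB97M-V/def2-TZVP is the value at B3LYP-D3(BJ)/def2-SVP plus 1.5 kcal/mol; the margin is 1.2 kcal/mol, that span's farthest reach from its median; what the margin covers is the shift's spread among the counted steps, not the error of either level. This step by the rule: -0.9 kcal/mol plus 1.5 kcal/mol comes to 0.6 kcal/mol, where ωB97M-V/def2-TZVP gives -0.3 kcal/mol; the difference, 0.9 kcal/mol, is inside the margin; since the margin is the span's longer side, a step beyond the end nearer the median can still lie inside it.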